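`CC(C)(CC#N)[C:4]#[CH:5].C[BH:9]C>>CC(C)(CC#N)/[CH:4]=[CH:5]/[B:9](C)C`

`CC(C)(Br)[C:4]#[CH:5].C[BH:9]C>>CC(C)(Br)/[CH:4]=[CH:5]/[B:9](C)C`

The pair shown is made of two reactions of a single class: from left to right as drawn, a hydroboration of an alkyne by a free monomeric borane, boron and hydrogen adding to one side over four centres each time.

One swap separates the two structures: where the cyanomethyl member has a cyanomethyl group, the bromo member has a bromine atom. On the left-hand side of each reaction stand two separate molecules. One is a terminal alkyne, with C4 and C5 joined by a triple bond and C5 as the end carbon, carrying its own hydrogen. The other is the borane, the same in both members: boron B9 with two methyl groups and the hydrogen H9. On the right-hand side of each reaction stands one molecule. It has two bonds that the left-hand side lacks: C5-B9, which puts boron on the end carbon, and C4-H9, which puts the hydrogen on the inner carbon. B9-H9 is gone. C5-C4 is triple on the left and double on the right. On both sides the changed group sits on an unlabelled carbon bonded to C4. That carbon is next to an atom whose bonds change. The group itself stands further off, with that carbon between it and C4: the bromine is bonded directly to it, and so is the methylene carbon of the cyanomethyl group, with the cyano group one atom beyond.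

Lower means more negative or less positive, and a lower member is named only where the two differ by more than 1.0 kcal/mol; the structures of reactants and products were optimised once, in the gas phase, and both media use them; right-hand side less left-hand side, taken between the separate, relaxed molecules of the two sides: that is either member's reaction energy; the level B3LYP-D3(BJ)/def2-SVP and electronic energy are common to the four reaction energies.

In the gas phase the reaction energy of the cyanomethyl member is -54.2 kcal/mol and that of the bromo member -56.8 kcal/mol: a difference of 2.6 kcal/mol, and the bromo member lies lower.

For the reaction energy in a conductor-like polarizable continuum model of acetonitrile the calculation returns -52.8 kcal/mol for the cyanomethyl member and -55.1 kcal/mol for the bromo member: the bromo member is lower in reaction energy by 2.3 kcal/mol.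

On paper, the bromo member's reaction forwards and the cyanomethyl member's backwards add up to an exchange, whose energy is the bromo member's reaction energy less the cyanomethyl member's.

As the medium changes, the cyanomethyl member's reaction energy shifts by +1.4 kcal/mol, the bromo member's by +1.7 kcal/mol: the difference goes from -2.6 kcal/mol to -2.3 kcal/mol, a change of 0.3 kcal/mol.

The count for this class covers 75 pairs built from 50 reactions: a pair's difference changes by a median of 0.2 kcal/mol, against 2.0 kcal/mol for a reaction energy alone, both as sizes; in eight pairs out of ten the change is 0.5 kcal/mol or less; ranking is possible in the gas phase for 50 pairs: in the conductor-like model of acetonitrile the ranking comes out the same in 48, opposite in none, too close to call in 2; this pair is part of that count.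

If a further pair from the class is to be judged, the difference in the conductor-like model of acetonitrile can be put equal to the one in the gas phase, a rule that is off by 0.5 kcal/mol or less eight times out of ten; the ranking is kept in 48 of 50 ranked pairs; single reaction energies are shifted at least twice as much, 2.0 kcal/mol against 0.2 kcal/mol in the median; the counts compare one setting with the other and give no verdict on the continuum model.

Carried over unchanged, this pair's difference would be off by 0.3 kcal/mol, within the 0.5 kcal/mol allowed; and the bromo member keeps the lower reaction energy from the gas phase to the conductor-like model of acetonitrile.

How often such an estimate holds was counted on some computed cases of the class; for further cases it may hold less often.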